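`C=[CH:4][N+:8](=C)[C:7](=C)[NH-:5]`

Two bonds carry this step: N5-C4 forms and C4-N8 breaks. In the reactant `C=[CH:4][N+:8](=C)[C:7](=C)[NH-:5]` the vinyl carbon C4 is attached to N8, which bears the formal positive charge, and N8 is attached to C7. The same C7 holds N5, the nitrogen with one hydrogen and the formal negative charge.

Where does the vinyl group end up? In the product `C=[CH:4][NH:5][C:7](=C)[N:8]=C` C4 is attached to N5, and N8 keeps its links to C7 and to its methylene group. The vinyl group has moved from one nitrogen to the other across C7, and both formal charges are gone from the drawing.

Which atoms take part? C4, N8, C7 and N5. C7 stays attached to both nitrogens in reactant and product, and C4 changes its partner.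

How was the path found? The saddle point and the minima on both sides of it were optimised at one level, and every other level is a single point on those structures. A convention is needed ahead of any energy: barriers are counted from the minimum at the reactant end of the path; unless something else is named they are given in electronic energy, in the gas phase, at B3LYP-D3(BJ)/def2-SVP.

How high is the climb at the level of the geometries? For the vinyl shift the calculation gives a 22.8 kcal/mol barrier in electronic energy above the minimum at the reactant end of the path at B3LYP-D3(BJ)/def2-SVP in the gas phase. The same level yields a reaction energy of -48.2 kcal/mol in electronic energy between the minima at the two ends of the path at B3LYP-D3(BJ)/def2-SVP in the gas phase.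

What does the next level say on the same structures? The single points come to a 24.5 kcal/mol barrier in electronic energy above the minimum at the reactant end of the path at M06-2X/def2-TZVP//B3LYP-D3(BJ)/def2-SVP in the gas phase. Against the level of the geometries, going from B3LYP-D3(BJ)/def2-SVP to M06-2X/def2-TZVP//B3LYP-D3(BJ)/def2-SVP, in electronic energy in the gas phase, raises the barrier, counted from the minimum at the reactant end of the path, by 1.8 kcal/mol. For the two ends of the path this level has a reaction energy of -46.4 kcal/mol in electronic energy between the minima at the two ends of the path at M06-2X/def2-TZVP//B3LYP-D3(BJ)/def2-SVP in the gas phase.

And the third level? Its single points put the saddle point at a 23.4 kcal/mol barrier in electronic energy above the minimum at the reactant end of the path at ωB97M-V/def2-TZVP//B3LYP-D3(BJ)/def2-SVP in the gas phase. The product end comes with a reaction energy of -46.7 kcal/mol in electronic energy between the minima at the two ends of the path at ωB97M-V/def2-TZVP//B3LYP-D3(BJ)/def2-SVP in the gas phase. As for the shift, going from B3LYP-D3(BJ)/def2-SVP to ωB97M-V/def2-TZVP//B3LYP-D3(BJ)/def2-SVP, in electronic energy in the gas phase, moves the barrier, counted from the minimum at the reactant end of the path, by 0.7 kcal/mol, which counts as about the same.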